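`C=C[N:3]=[N+:5]=[N-:4].c1cncc(C[C:8]#[CH:1])c1>>C=C[n:3]1[n:5][n:4][cH:1][c:8]1Cc1cccnc1`

`C[N:3]=[N+:5]=[N-:4].c1cncc(C[C:8]#[CH:1])c1>>C[n:3]1[n:5][n:4][cH:1][c:8]1Cc1cccnc1`

The two reactions shown share their class: either one, taken from left to right as drawn, is a 1,3-dipolar cycloaddition of an azide to an alkyne.

The vinyl member and the methyl member share their alkyne: a pyridine ring carries a methylene link to C8, and C8 is triple-bonded to the terminal carbon C1. On the left-hand side, each alkyne stands beside an azide, a chain of three nitrogens: N3 carries the group, N5 stands in the middle with the formal plus charge, and N4 stands at the other end with the formal minus charge. On the right-hand side of each reaction stands one molecule, a triazole, in which N3, N5, N4, C1 and C8 make a ring of five atoms. Two bonds are new there, N3-C8 and N4-C1, and they close the ring. The triple bond between C8 and C1 is gone, and C8-C1 is now a ring bond. N5-N4, drawn double in the azide, is a ring bond too. The one change from member to member is the group on N3: a vinyl group in the vinyl member, a methyl group in the methyl member. On both sides of both reactions, that group sits directly on N3, an atom with a new bond on the right-hand side. In the triazole, N3 stands next to C8, which carries the methylene link to the pyridine ring.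

The reaction energies compared are electronic ones, for the gas phase; the same structures, those optimised at B3LYP-D3(BJ)/def2-SVP, are used at both levels; either member's reaction energy is a difference between the separate, relaxed molecules of the two sides: right-hand side less left-hand side; lower means further towards the negative; at 1.0 kcal/mol or less apart, two reaction energies are too close to call. At B3LYP-D3(BJ)/def2-SVP the vinyl member shows a reaction energy of -72.7 kcal/mol, the methyl member one of -76.7 kcal/mol; the methyl member's reaction energy is the lower of the two, by 4.0 kcal/mol. At ωB97M-V/def2-TZVP the reaction energy of the vinyl member is -72.6 kcal/mol and that of the methyl member -76.6 kcal/mol: a difference of 4.0 kcal/mol, and the methyl member lies lower. Run the methyl member's reaction forwards and the vinyl member's backwards, on paper: the energy of that exchange is the methyl member's reaction energy less the vinyl member's. The vinyl member's reaction energy shifts by +0.1 kcal/mol between B3LYP-D3(BJ)/def2-SVP and ωB97M-V/def2-TZVP; the methyl member's shifts by +0.1 kcal/mol; the difference is -4.0 kcal/mol both times: unchanged to the tenth. Within the class (697 counted pairs from 504 reactions), the median sizes are 0.6 kcal/mol for the shift of a reaction energy and 0.4 kcal/mol for the change of a difference; in eight pairs out of ten the change stays at 0.8 kcal/mol or less; 438 pairs can be ranked at B3LYP-D3(BJ)/def2-SVP, and at ωB97M-V/def2-TZVP the ranking is unchanged in 398, reversed in none and lost, as too close, in 40; the pairs counted for the class include this pair. On a further pair from this class, carry the difference at B3LYP-D3(BJ)/def2-SVP over unchanged; eight times out of ten the difference at ωB97M-V/def2-TZVP lies within 0.8 kcal/mol of that; of the 438 ranked pairs the ranking survives in 398; a difference changes by 0.4 kcal/mol in the median, a reaction energy on its own shifts by 0.6 kcal/mol: more, though not twice as much; what is measured is the change of level, not the error of either level. In this pair the difference is the same to the tenth at both settings, within the rule's 0.8 kcal/mol; the methyl member stays the lower member, at B3LYP-D3(BJ)/def2-SVP and at ωB97M-V/def2-TZVP.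

How often such an estimate holds was counted on some computed cases of the class; for further cases it may hold less often.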